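In `COC(=O)[N-:1][N+:2](C)=[CH2:9].CO[C:7]#[CH:5]>>COC(=O)[N:1]1[N:2](C)[CH2:9][C:7](OC)=[CH:5]1`, you have to make C9-C7 and N1-C5, and you break none. As drawn, from left to right, this step is a 1,3-dipolar cycloaddition of an azomethine imine to an alkyne. What do you start from? One molecule, `[CH2:9]=[N+:2](C)[N-:1]C(=O)OC`, is the azomethine imine: N1 carries the formal negative charge and a methoxycarbonyl group, N2 carries the formal positive charge and a methyl group, and C9 is a methylene end double-bonded to N2. The other, `[CH:5]#[C:7]OC`, is the alkyne: C7 bears a methoxy group, and C5 bears a hydrogen. What happens to the bonds already there? C9-N2 drops to a single bond, C7-C5 drops to a double bond, and both formal charges are gone. And what do you end with? The product, `COC(=O)[N:1]1[CH:5]=[C:7](OC)[CH2:9][N:2]1C`, carries a five-membered ring of N1, N2, C9, C7 and C5. The zero of every barrier is the separated molecules; all barriers rest on electronic energies from B3LYP-D3(BJ)/def2-SVP; a solvent model enters by single points alone, on the geometries optimised in the gas phase. This step's barrier is 4.8 kcal/mol in the gas phase and 6.9 kcal/mol in a conductor-like polarizable continuum model of toluene, and the shift is +2.1 kcal/mol. Taking the 187 counted steps of the class together, the barrier shifts by a median of +1.7 kcal/mol, in eight of ten steps by +1.0 kcal/mol to +3.0 kcal/mol; this step is one of the counted; it lies within that span. With a further step of the class in view, its barrier in the gas phase plus 1.7 kcal/mol stands for the one in the conductor-like model of toluene; the margin on that is 1.3 kcal/mol, the span's greatest distance from the median; that margin is on the change of medium alone; the margin of this class is larger than half of its median shift (1.3 kcal/mol against 1.7 kcal/mol): in eight of ten counted steps the barrier shifts the same way, by +1.0 kcal/mol at one end and +3.0 kcal/mol at the other. With this step's own numbers the rule reads 4.8 kcal/mol plus 1.7 kcal/mol, or 6.5 kcal/mol, beside 6.9 kcal/mol computed in the conductor-like model of toluene, a distance of 0.4 kcal/mol, inside the margin; the barrier in the gas phase, left as it is, lies 2.1 kcal/mol from the value computed in the conductor-like model of toluene.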